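The forecaster thought first of the skeleton: a three-membered ring holding the nitrogen and a four-membered ring holding a double bond, the two sharing one carbon-carbon edge. In the reactant `[H]/N=C\[C:9]12N[C:3]1(C)[CH:6]=[CH:8]2` that shared edge is C9-C3. When C9-C3 breaks, a five-membered ring is left, made of the nitrogen, C9, C8, C6 and C3, and this ring is the pyrrole `[H]/N=C\[c:9]1[cH:8][cH:6][c:3](C)[nH]1`. C9 carries the imine group and C3 the methyl group.

How high should the barrier be? The forecaster expected a great release of energy on opening. It reasoned that the barrier would be there all the same, because the rotation that orbital symmetry allows would put a trans arrangement into the small ring. The forecaster concluded that the opening would take the forbidden sense of rotation and would carry radical character at C9 and C3. The nitrogen lone pair was expected to interact with both developing centres. The imine group was expected to stabilise the one on C9, and the methyl group was thought to give a weaker assist at C3. These helpers should, the forecaster argued, bring the cost down.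

Where on the way should the saddle point lie? The forecaster reasoned that radical character would have to build up before the stabilisation of the product ring could be felt. It expected a breaking bond stretched beyond an ordinary single bond, yet it expected the two carbons to stand closer than in the product. The forecaster judged that the transition state would therefore be central.

What does the geometry look like? The optimised reactant has a C9-C3 distance of 1.51 Å at the reactant end of the path. At the saddle point, which has a single imaginary frequency of 683i cm-1, the calculation finds a C9-C3 distance of 2.01 Å at the transition state. On this length, the forecast of 1.98 Å for C9-C3 was 0.03 Å too short, which counts as a hit.

What does the climb cost? A convention comes before the value: unless something else is named, an energy here is an electronic energy at B3LYP-D3(BJ)/def2-SVP in the gas phase, and a barrier is counted from the minimum at the reactant end of the path. The opening of the shared edge comes out with a barrier of 22.2 kcal/mol in electronic energy above the minimum at the reactant end of the path at B3LYP-D3(BJ)/def2-SVP in the gas phase. The blind forecast of 22.0 kcal/mol for the barrier in electronic energy above the minimum at the reactant end of the path at B3LYP-D3(BJ)/def2-SVP in the gas phase was 0.2 kcal/mol too low, which counts as a hit. Beyond the saddle point lies the pyrrole, with a reaction energy of -83.0 kcal/mol in electronic energy between the minima at the two ends of the path at B3LYP-D3(BJ)/def2-SVP in the gas phase.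

How is the change spread over the bonds? In what comes next, by bond order is meant the Wiberg bond order in the IAO basis, by charge the IAO charge. The ring bonds next to and opposite the opening edge show a C9-C8 bond order of 1.04 at the transition state, a C8-C6 bond order of 1.80 and a C3-C6 bond order of 0.98. As for the course, along the path the bonds change in one stage.

How far has the breaking bond itself come? The shared edge keeps a C9-C3 bond order of 0.32 at the transition state, and C9-C3 stands at 71% of its change in bond order. On the place of the saddle point along the path, the blind forecast that the transition state would be central does not hold: the transition state is late. On the same geometries the more reliable ωB97M-V/def2-TZVP gives this step a barrier of 26.3 kcal/mol and a reaction energy of -75.3 kcal/mol.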